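In `Cl[C:4]([CH:9]=[CH2:1])=[CH2:6].COC(=O)[C:3](CO)=[CH2:7]>>COC(=O)[C@:3]1(CO)[CH2:6][C:4](Cl)=[CH:9][CH2:1][CH2:7]1`, two carbon-carbon bonds have to be made, C1-C7 and C6-C3, and C1-C9, C4-C6 and C7-C3 each drop to a single bond as C9-C4 rises to a double bond. The diene is an open chain of four carbons whose two methylene ends are C1 and C6. Its inner carbons are C9, which bears one hydrogen, and C4, which bears a chlorine atom and stands directly next to C6. The dienophile is a methyl ester with a carbon-carbon double bond between C7 and C3. C7 is a methylene end, and C3 bears no hydrogen: it carries the methoxycarbonyl group and a hydroxymethyl group. What is new in the product is a six-membered carbon ring. C3 is now a quaternary ring carbon, C1, C6 and C7 are ring methylene carbons, and only C6 separates C3 from the chlorine-bearing C4.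

We have computed 50 reactions of this reaction's class ourselves and counted them into a card (a summary in numbers, counted over reactions of one class); as drawn, each of them is a Diels-Alder reaction; without exception they pair itaconic anhydride or a monosubstituted alkene with a 1-substituted or 2-substituted open-chain diene, or a 1,1-disubstituted alkene with a 2-substituted one; for each the path counted is the one that puts the dienophile's carbonyl group on its double bond exo (away from the diene's inner carbons) and places the carbon that bears it 1,3 to the diene's substituted carbon on the new ring. All energies here are electronic, at ωB97M-V/def2-TZVP//B3LYP-D3(BJ)/def2-SVP in the gas phase, and a barrier is measured from the separated molecules. With 16.7 kcal/mol as their median, eight of ten of the card's barriers fall between 15.3 kcal/mol and 22.0 kcal/mol. With each member left out in turn, the median of the others misses its barrier by 2.0 kcal/mol on the mean and comes within two kcal/mol for 72% of them. For this reaction the estimate, the median of the other members, is 16.7 kcal/mol. Calculated, this reaction's barrier is 18.3 kcal/mol. This reaction's barrier falls inside the span of eight of ten of the card's barriers. Estimate and calculation lie 1.6 kcal/mol apart, the estimate too low; on the mean the card errs by 2.0 kcal/mol, so this miss is about as large. Of the two forming bonds the card counts, in each reaction, the shorter and the longer; at the saddle point, in eight of ten of the card's reactions the shorter forming bond (C1-C7 here) measures between 2.05 Å and 2.13 Å; the card's estimate is 2.10 Å, the calculated length 2.12 Å; in eight of ten of the card's reactions the longer forming bond (C6-C3 here) measures between 2.39 Å and 2.50 Å; the card's estimate is 2.45 Å, the calculated length 2.48 Å.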